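Look first at what the forecaster had in front of it: the structures, the bonds that change, the level and the medium, and no number of any kind. You get the same view here: `CC(C)Oc1ccc(-c2nc(-c3cccc4c3C[N@@H+:4]([C@@](Oc3ccccc3)(OC(C)(C)C)[O-:7])C4)no2)cc1Cl.[c:10]1(cccc[nH:9]1)=[O:5]>>c1ccccc1O[C@@](OC(C)(C)C)([N:4]1Cc2cccc(c2C1)-c1nc(-c2ccc(OC(C)C)c(Cl)c2)on1)[OH:7].[c:10]1([n:9]cccc1)[OH:5]`. What happens here is a proton relay through 2-pyridone which converts a zwitterionic tetrahedral adduct into the neutral form.

What can you read off the drawing? In the substrate, N4 carries H4 and a positive charge, and O7 carries a negative charge on the neighbouring carbon. In the pyridone, N9 carries H9, and O5 is double-bonded to C10. Two bonds form, O7-H9 and H4-O5, and two break, N4-H4 and N9-H9. In the products no atom carries a formal charge.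

What would you guess from that alone? The forecaster reasoned that charge separation on atoms bonded to the same carbon should be very costly in the gas phase. It reasoned that neutralising the charges should release far more energy than the penalty for forming the tautomer of the pyridone. The step should therefore be strongly downhill, and the transition state should be early. The forecaster judged that the barrier should then be mainly the cost of compressing the ring that the partners form and of briefly disturbing the pyridone.

And the two protons? The forecaster expected the transfers to be concerted but asynchronous. It reasoned that H9 should run ahead because O7 was the strongest driving partner. H4 should lag because O5 should become a good base only once N9 had lost its proton. At the transition state N9-H9 should be stretched to about the middle of its transfer or slightly beyond, and H4-O5 should be long.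

Now the calculation. Behind both energies and geometries stands OrbMol v2, a neural network potential. The measure is gas-phase electronic energy, from the minimum on the reactant side; in that minimum the molecules lie together as one complex.

How do reactants and products compare in energy? Here you read a -0.5 kcal/mol reaction energy between the minima at either end, with the products together as one complex. At this level, and between these minima, the step is less downhill than the forecaster expected. And how high does the barrier lie? The computation shows a 5.6 kcal/mol barrier. The blind forecast of 3.0 kcal/mol for the barrier turned out 2.6 kcal/mol too low. One conformer and arrangement of the partners was followed, and a lower one is not ruled out.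

Turn to the geometries, one picture at a time. The reactant has N4-H4 at 1.05 Å in the path's first minimum and N9-H9 measuring 1.05 Å at the reactant end. The product has O7-H9 of length 1.00 Å at the product end of the path and H4-O5 measuring 1.00 Å at the product end of the path.

Next comes the saddle point. Bond orders are Wiberg's, taken from GFN2-xTB. On the side of N4 and O7, the computed structure shows O7-H9 measuring 1.13 Å at the saddle point and N4-H4 measuring 1.15 Å at the transition state. The matching values are an O7-H9 bond order of 0.54 and an N4-H4 bond order of 0.59. The pyridone in this picture carries an N9-H9 bond order of 0.33, an H4-O5 bond order of 0.29 and an O5-C10 bond order of 1.36.

How long is N9-H9 in that picture? The saddle point has N9-H9 of length 1.38 Å at the transition state. The guess of 1.30 Å for N9-H9 came out 0.08 Å too short. And the bond to O5? The computed structure has H4-O5 of length 1.36 Å in the transition structure. The guess of 1.38 Å for H4-O5 was 0.02 Å too long. The potential aims to copy ωB97M-V in def2-TZVPD. The energy of the saddle point was lowered by three tenths of a kcal/mol, a correction fitted to DFT on related steps. Electronic energies include no zero-point energy, while a hydrogen moves in this step.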